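The two molecules are `FC(F)(F)[C:2]([CH:7]=[CH2:4])=[O:9]` and `CCO[CH:8]=[CH2:5]`. In the first, C2 carries a trifluoromethyl group, is doubly bonded to O9 and is singly bonded to C7, which in turn is doubly bonded to the methylene end C4. In the second, C8 carries an ethoxy group and is doubly bonded to the methylene end C5. The product `CCO[C@@H:8]1[O:9][C:2](C(F)(F)F)=[CH:7][CH2:4][CH2:5]1` is a six-membered ring holding one oxygen.

Which bonds must change to get there? C4-C5 forms and O9-C8 forms. Of the drawn double bonds, C4-C7 drops to a single bond, C2-O9 drops to a single bond and C5-C8 drops to a single bond. C7-C2 rises to a double bond. At the transition state the reacting atoms form a ring of six, in the exo arrangement.

What would one expect from the structures alone? The forecaster reasoned that the trifluoromethyl group makes the enone a good acceptor. It reasoned that the ethoxy group pushes electron density onto C5. The forecaster expected the carbon-carbon bond to run in front for this polarized pair, and the carbon-oxygen bond should close afterwards. The forecaster thought that ring closure would relieve any charge separation at once, so no intermediate should appear. The saddle point was expected to come early, since the forecaster judged both partners activated and the reaction exothermic. For the barrier the forecaster expected the value of a matched pair.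

Two conventions come before the numbers. On bonding, bond orders are Wiberg bond orders in the IAO basis. On energy, energies are given in electronic energy at B3LYP-D3(BJ)/def2-SVP in the gas phase, unless something else is named, and a barrier is counted from the complex of the two partners.

Where do the four end atoms stand at the reactant end of the path? 1% into the stretch of the path in which the bonds change, the electronic energy at B3LYP-D3(BJ)/def2-SVP in the gas phase stands at 4.1 kcal/mol above the complex of the two partners; C4-C5 is 2.68 Å long (bond order 0.08), O9-C8 is 2.73 Å long (0.03).

Where along this stretch does the top of the climb lie? The transition state comes at 34% of the stretch of the path in which the bonds change. On its position, the blind forecast that the transition state would be early holds: judged by how far the bond changes have come, the transition state is early.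

How high is that top? The path's own level yields a barrier in electronic energy above the complex of the two partners at B3LYP-D3(BJ)/def2-SVP in the gas phase that comes to 10.1 kcal/mol. Single points on the same geometries yield a barrier in electronic energy above the complex of the two partners at ωB97M-V/def2-TZVP//B3LYP-D3(BJ)/def2-SVP in the gas phase that comes to 15.3 kcal/mol. The blind forecast of 14.0 kcal/mol for the barrier in electronic energy above the complex of the two partners at B3LYP-D3(BJ)/def2-SVP in the gas phase came out 3.9 kcal/mol too high.

How do the two new bonds compare at the top? C4-C5 is further along than O9-C8 at the transition state. Each bond also has its own midpoint on the path: C4-C5 is half changed at 36% of the stretch of the path in which the bonds change, and O9-C8 is half changed at 68% of that stretch. As for the sequence, the blind forecast that C4-C5 would change before O9-C8 along the path holds: along the path C4-C5 changes before O9-C8.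

Is there a pause between the two closures? Regarding the shape of the path: the forecast that the path would run in one stage holds: along the path the bonds change in one stage.

What remains is to look at the same two contacts at the product end, where the ring of the dihydropyran is drawn closed. 98% into the stretch of the path in which the bonds change, the electronic energy at B3LYP-D3(BJ)/def2-SVP in the gas phase stands at 21.6 kcal/mol below the complex of the two partners; C4-C5 is 1.54 Å long (bond order 0.99), O9-C8 is 1.56 Å long (0.81).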